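I begin with what the forecaster could see. It had the two reactants, `C/[N:9]=[N:6]/N` and `O[CH2:1][CH2:7][NH2:5]`. It had the two products, `C[N:9]([NH:6]N)[CH2:1]O` and `[NH:5]=[CH2:7]`. It had the bonds that change. It had no number of any kind.

I read the drawings myself. H5-N6 forms. C1-N9 forms. N5-H5 breaks. C1-C7 breaks. The reacting atoms close a ring of six. C1 carries the hydroxyl group, and N9 carries the methyl group. I fix that and go on.

Now the forecaster's reasoning. The forecaster pictured a carbon group handed across the ring, and it expected that to be costly. It reasoned that the hydroxyl oxygen should steady C1 somewhat while that carbon hangs between two partners. It thought a carbon held between two atoms at long distance would be a poor arrangement. The forecaster argued that the methyl group and the terminal amino group should make N9 a reluctant acceptor of carbon. The forecaster judged the hydrogen transfer to be the easier part, since the growing double bond between C7 and N5 should assist the loss of H5. It expected the N5-H5 bond to be stretched to a moderate degree at the transition state. It expected C1-N9 to be long there for a carbon-nitrogen contact. The forecaster reasoned that a strong carbon-carbon bond would be traded for a carbon-nitrogen single bond, and that one pi bond would be swapped for another. The products should therefore offer little gain, in the forecaster's view. It concluded that the transition state should be central.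

Next I turn to the geometry. The saddle point shows H5-N6 at 1.29 Å and C1-N9 at 2.20 Å and N5-H5 at 1.26 Å and C1-C7 at 2.59 Å at the transition state. Lengths alone leave open how far each bond has changed. I need one definition here: bond orders are Wiberg bond orders in the IAO basis and charges are IAO charges, at B3LYP-D3(BJ)/def2-SVP on the data set's geometries. On the two breaking bonds: C1-C7 stands at 71% of its change in bond order at the transition state, and N5-H5 stands at 50% of its change in bond order. On the two forming bonds: H5-N6 stands at 48% of its change in bond order, and C1-N9 stands at 39% of its change in bond order. I want one comparison on C1: at the transition state, C1-N9 is less advanced than C1-C7. As an average: the four forming and breaking bonds have made 52% of their change in bond order on average at the transition state. The two bonds that change in order show a C7-N5 bond order of 1.54 and an N6-N9 bond order of 1.42.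

Now the energies. One convention to begin with: unless something else is named, an energy here is an electronic energy at B3LYP-D3/TZVP in the gas phase, and a barrier is counted from the separate reactants, each as the data set optimised it on its own. The RGD1 data set gives the energies, at B3LYP-D3/TZVP; ours, on the set's geometries, are the bond orders and charges, at B3LYP-D3(BJ)/def2-SVP; the set assigned the saddle point to this reaction with a trained classifier, and it reports no path followed from it at a DFT level. The calculation gives an 84.2 kcal/mol barrier in electronic energy at B3LYP-D3/TZVP in the gas phase (above the separate reactants, each as the data set optimised it on its own). For the two sides the calculation gives a 23.6 kcal/mol reaction energy in electronic energy at B3LYP-D3/TZVP in the gas phase (between the molecules of the two sides, each as the data set optimised it on its own). For the way back the calculation gives a reverse barrier in electronic energy at B3LYP-D3/TZVP in the gas phase (above the separate products, each as the data set optimised it on its own) that comes to 60.6 kcal/mol.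

I go through the verdicts one at a time. On the new carbon-nitrogen contact: the blind forecast of 2.10 Å for C1-N9 at the transition state was 0.10 Å too short, which counts as a hit. On the bond that gives up the hydrogen: the forecast of 1.20 Å for N5-H5 was 0.06 Å too short, which counts as a hit. On the position of the saddle point: the blind forecast that the transition state would be central holds: the saddle point is central. On the height: the blind forecast of 52.0 kcal/mol for the barrier in electronic energy at B3LYP-D3/TZVP in the gas phase (above the separate reactants, each as the data set optimised it on its own) was 32.2 kcal/mol too low. A second calculation, at the more reliable ωB97M-V/def2-TZVP//B3LYP-D3(BJ)/def2-SVP and with each molecule at its lowest located minimum, gives this step a forward barrier of 99.0 kcal/mol.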